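The reaction `C/[N+:6]([CH2-:5])=[CH:1]\C#N.CC(=O)[C:9]#[CH:8]>>CC(=O)[C:9]1=[CH:8][C@H:1](C#N)[N:6](C)[CH2:5]1` has to make two bonds: C1-C8 forms between the carbon bearing the cyano group in one molecule and the terminal alkyne carbon of the other, and C5-C9 forms between the methylene end of the one and the alkyne carbon bearing the acetyl group in the other. In the same step C8-C9, a triple bond in the reactant, drops to a double bond. One molecule is an ylide, neutral overall. Its N6 carries the formal positive charge, a methyl group, a double bond to C1 and a single bond to C5. C5 is a methylene carbon with the formal negative charge, and C1 bears one hydrogen and the cyano group. The other molecule is a methyl ketone with its carbonyl carbon bonded directly to the alkyne: C9 bears that acetyl group and C8 bears one hydrogen. The product contains a five-membered ring with one nitrogen atom. In that ring C1 is now a stereocentre with single bonds to C8 and N6, and N6 and C5 are free of formal charge. 39 reactions that we have computed ourselves make up a card (a summary in numbers, counted over reactions of one class) of this reaction's class: each is, as drawn, a 1,3-dipolar cycloaddition of an azomethine ylide to an alkyne; all of them pair an azomethine ylide with a terminal alkyne; the card takes, of each reaction, the path that bonds the substituted carbon of the alkyne to an unsubstituted carbon end of the dipole; each holds 7 to 11 non-hydrogen atoms in all. A barrier counts from the separated molecules; all energies are electronic, at ωB97M-V/def2-TZVP//B3LYP-D3(BJ)/def2-SVP in the gas phase. The card's barriers have a median of -0.1 kcal/mol; eight of ten lie between -2.4 kcal/mol and 1.9 kcal/mol. On its own members, one left out at a time, the card's estimate errs by 1.7 kcal/mol on the mean and stays within two kcal/mol for 69% of them. The estimate for this reaction is -0.1 kcal/mol: the median of the members beside it. -2.9 kcal/mol is the barrier from this reaction's own calculation. The minus sign means that the saddle point lies below the separated molecules, which first bind to a complex. This reaction's barrier falls under the lower end of the span of eight of ten of the card's barriers. Estimate and calculation lie 2.8 kcal/mol apart, the estimate too high; on the mean the card errs by 1.7 kcal/mol, so this miss is the larger. For the two forming bonds the card keeps two counts: one of the shorter and one of the longer in each reaction; at the saddle point, the shorter forming bond (C1-C8 here) spans 2.39 Å to 2.53 Å over the card's middle eight tenths, is estimated at 2.51 Å and calculated at 2.30 Å; the longer forming bond (C5-C9 here) spans 2.51 Å to 2.66 Å over the card's middle eight tenths, is estimated at 2.55 Å and calculated at 2.55 Å.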